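`[CH:5]#[N+:9][NH-:1].C[C:2]#[C:3]c1ccc(C#N)cc1`

Start with the ring of five atoms in which the bonds change: C5, N9 and N1 on one partner, C2 and C3 on the other. The whole step as drawn is `[CH:5]#[N+:9][NH-:1].C[C:2]#[C:3]c1ccc(C#N)cc1>>C[c:2]1[cH:5][n:9][nH:1][c:3]1-c1ccc(C#N)cc1`. The step drawn here, read from left to right, is a 1,3-dipolar cycloaddition of a nitrile imine to an alkyne.

I read the drawing first, because it tells a good deal on its own. In the partner `[CH:5]#[N+:9][NH-:1]`, C5 carries one hydrogen and is joined to N9 by a triple bond. N9 is drawn with a plus, and N1 is drawn with a minus and carries one hydrogen. The alkyne `C[C:2]#[C:3]c1ccc(C#N)cc1` has two different ends: C2 carries a methyl group, and C3 carries a benzene ring with a cyano group para to the alkyne. Two bonds form, C5-C2 and N1-C3, so a ring closes.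

The drawn product is `C[c:2]1[cH:5][n:9][nH:1][c:3]1-c1ccc(C#N)cc1`, a five-membered ring with two neighbouring nitrogens. The methyl group stays on C2 and the cyanophenyl ring stays on C3. C5-N9 and C2-C3, both drawn as triple bonds in the partners, are ring bonds in it. Every atom of both partners ends up in this one molecule, and as drawn no bond to hydrogen is made or broken.

That leaves the things a drawing cannot give, and for those I turn to the calculation. In what follows, energies are given in electronic energy at B3LYP-D3(BJ)/def2-SVP in the gas phase and a barrier is counted from the complex of the two partners, unless something else is named. Also, by bond order is meant the Wiberg bond order in the IAO basis, by charge the IAO charge. The path has a single stage.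

Where on the path does the transition state lie? 19% of the stretch of the path in which the bonds change lies before the transition state. How far apart do C5 and C2, and N1 and C3, stand at that point? The point at 19% of the stretch of the path in which the bonds change has an electronic energy at B3LYP-D3(BJ)/def2-SVP in the gas phase of 13.2 kcal/mol above the complex of the two partners, with 2.27 Å for C5-C2 (bond order 0.25), 2.50 Å for N1-C3 (0.16). How high is the barrier? The calculation gives a 13.2 kcal/mol barrier in electronic energy above the complex of the two partners at B3LYP-D3(BJ)/def2-SVP in the gas phase, and beside it a 14.3 kcal/mol barrier in electronic energy above the complex of the two partners at ωB97M-V/def2-TZVP//B3LYP-D3(BJ)/def2-SVP in the gas phase. How far have the two forming bonds come at the transition state? The two forming bonds have made 16% of their change in bond order at the transition state, on average: by that measure (under 40% early, over 60% late) it is early; where it lies on the way, in per cent of the stretch, is another measure.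

Go on along the path and stay with the same two pairs of atoms. What do C5-C2 and N1-C3 look like toward the close of the stretch? The point at 97% of the stretch of the path in which the bonds change has an electronic energy at B3LYP-D3(BJ)/def2-SVP in the gas phase of 79.3 kcal/mol below the complex of the two partners, with 1.44 Å for C5-C2 (bond order 1.25), 1.50 Å for N1-C3 (1.11). At 97% of that stretch the path is not yet at its end: the energy there lies 20.4 kcal/mol above the minimum at the product end of the path. The calculated step has a -99.7 kcal/mol reaction energy in electronic energy between the minima at the two ends of the path at B3LYP-D3(BJ)/def2-SVP in the gas phase.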